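In `CO[C:3]([O:8][C@@H:1](C1CC1)[CH:4]=[CH2:2])=[CH2:6]>>CO[C:3](=[O:8])[CH2:6][CH2:2]/[CH:4]=[CH:1]/C1CC1` the bond C6-C2 has to be made and the bond O8-C1 has to be broken. As drawn, from left to right, this step is a Claisen-type [3,3]-sigmatropic rearrangement of an allyl vinyl or allyl aryl ether, sulfide or amine.

Start with the reactant. It is an open-chain ether, and O8 is its central atom. On one side O8 is bound to C3, which also carries a methoxy group and is joined by a double bond to C6, a methylene end. On the other side O8 is bound to C1, a stereocentre carrying one hydrogen, a cyclopropyl group and C4. C4 bears one hydrogen and is joined by a double bond to C2, the second methylene end. Read from C6 through C3, O8, C1 and C4 to C2, the reacting atoms make a chain of six, and C6 and C2 are its two ends.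

C6-C2 forms between those two methylene ends, and O8-C1 breaks in the same step. C3-O8 rises to a double bond, and C6-C3 drops to a single bond. C1-C4 rises to a double bond, and C4-C2 drops to a single bond. At the saddle point the six reacting atoms form a ring, and its shape is a boat. The methoxy group stays on C3 and the cyclopropyl group stays on C1, and the three-membered ring keeps all its bonds.

The product is a methyl ester: O8 is now the carbonyl oxygen on C3, a new link joins C6 and C2, and C1 is no longer a stereocentre, bearing its cyclopropyl group at one end of a trans double bond to C4.

Both barriers are electronic energies in the gas phase, counted from the reactant at its lowest located minimum, on geometries from B3LYP-D3(BJ)/def2-SVP. At B3LYP/def2-SVP this step's barrier is 21.4 kcal/mol, at B3LYP-D3(BJ)/def2-SVP 19.6 kcal/mol: a move by -1.8 kcal/mol. Among the 2,091 steps of its class computed alike the median move is -3.3 kcal/mol; between -5.2 kcal/mol and -1.6 kcal/mol lie eight of ten: this step lies inside that span. The barrier at B3LYP/def2-SVP with the class's median added came within 1.9 kcal/mol of the barrier at B3LYP-D3(BJ)/def2-SVP in eight of ten or more of these steps: allow for as much on a next step of the class. For this step too the sum came within the allowance: 18.1 kcal/mol, 1.5 kcal/mol from its barrier at B3LYP-D3(BJ)/def2-SVP.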